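The bonds that form and break are the place to begin, and here is the step: `CCOC(=O)[C@]1([C:6](c2ccccc2)=[O:3])SC[C@H](N(C)C)CS1.[RuH:5]<-1<-2<-3<-4<-5<-6([N](CC[NH2:1]6)S(=O)(c6ccc(C)cc6)=O)<-[c]6([cH]5[c]1(C)[cH]4[c]2([cH]36)C)C>>CCOC(=O)[C@]1([C@H:6](c2ccccc2)[OH:3])SC[C@H](N(C)C)CS1.[Ru:5]<-1<-2<-3<-4<-56(<-[cH]7[c]5([cH]4[c]3(C)[cH]2[c]17C)C)[N](S(=O)(c1ccc(cc1)C)=O)CC[NH:1]6`. As drawn, C6-H5 and O3-H1 form, and Ru5-H5 and N1-H1 break. What happens here is the reduction of a carbonyl group by a ruthenium hydride and the amine bound beside it. The substrate is an ethyl ester whose alpha carbon sits in a six-membered ring holding two sulfur atoms. That ring carbon also carries the ketone carbon C6, which holds O3 and a phenyl group, and a dimethylamino group hangs on the ring opposite. The neural network potential OrbMol v2 provided the structures and energies. The ligands of Ru5 at the start include mesitylene and a tosylated ethylenediamine. Both nitrogens of that diamine are bonded to Ru5, and together with the carbon bridge they close a five-membered ring. The tosyl group sits on the nitrogen that is not N1. Ru5 holds H5 as its hydride, and N1 carries H1. In the drawing, C6 and O3 have no bond to the metal or to either moving hydrogen.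

The drawing leaves several things open. Do the two partners sit apart at the ends, or together? Are bond lengths to be had for those ends? Which group on C6 lies against the metal's ring? Do H5 and H1 travel as a pair, or does one go first? Is there a stop between the two ends?

At the start and at the end the two drawn molecules form one complex. No bond lengths are given for the start and the end, as too few were checked. In the arrangement computed, the aromatic ring on C6 faces the ring ligand of Ru5. At this saddle point the hydride is in motion, and the proton is still on nitrogen. Ru5-H5 is 1.79 Å at the top, and at the top C6-H5 reads 1.45 Å. N1-H1 stands at 1.04 Å at the top, while O3-H1 is 1.66 Å at the top. O3-C6 is 1.26 Å at the top, and Ru5-N1 is 2.12 Å at the top. At the top the angle Ru5-H5-C6 comes to 149°, and at the top the angle N1-H1-O3 comes to 157°. A stop on the way, at an ion pair in which only the hydride has moved, is not ruled out by this method, and it would mean a second saddle point. At the finish the substrate is a secondary alcohol, and the metal fragment keeps both nitrogens of its diamine.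

OrbMol v2 approximates ωB97M-V/def2-TZVPD, and a small network taught at this level on like steps corrected the electronic energies. The energies now follow, for the three points in turn. Counting starts at the starting minimum, with gas-phase electronic energy. The path passes over a saddle point 15.8 kcal/mol above the start. The barrier counts from a single conformer and arrangement of the partners, and a lower one may exist. The second minimum sits 3.8 kcal/mol below the first. The profile then gives 19.6 kcal/mol for the reverse step. The electronic energies include no zero-point energy, while a hydrogen moves in this step. The earlier and later steps of the cycle were not calculated.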